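The forecaster's first thought, on seeing `Oc1ccc(/[CH:1]=[CH:4]/[CH2:3][O:9][CH:6]=[CH2:8])cc1` next to `Oc1ccc([C@@H:1]([CH2:8][CH:6]=[O:9])[CH:4]=[CH2:3])cc1`, would be of a rearrangement of an allyl vinyl ether through a cycle of six atoms. Let us draw that on the board. C8 is the free methylene end of the vinyl group, C6 is its neighbour, and O9 ties C6 to the methylene carbon C3. From C3 we go on to C4 and then to C1, which bears the hydroxyphenyl ring. In the product C1 is joined to C8, C6 and O9 make up an aldehyde, and C3 is the end of a vinyl group. So C8-C1 forms and O9-C3 breaks.

Now the reasoning toward numbers. The forecaster reasoned that the allyl part should take on positive character over C1 and C3 while the oxygen should build up negative character. It thought that the hydroxyphenyl group on C1 would steady that positive character, so the barrier should come out under that of the bare parent ether. The forecaster argued that the conjugation of the alkene with the ring would be given up in the product, so the drive should be smaller and the transition state should be shifted somewhat toward the product side. The breaking carbon-oxygen bond was expected to be stretched beyond its normal length, and the forming carbon-carbon bond was expected to be still long. With bond orders pictured as midway, the forecaster concluded that the position of the transition state would be central.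

We turn to the calculation, and we begin with geometry. The six reacting atoms stand in a ring of chair shape at the saddle point, and the path runs in one stage. For the new carbon-carbon bond the optimised structure has C8-C1 measuring 2.40 Å at the transition state, against C8-C1 measuring 1.54 Å at the product end of the path. On this distance, the blind forecast of 2.20 Å for C8-C1 at the transition state is 0.20 Å shorter than the calculated value. The ether bond starts with O9-C3 measuring 1.43 Å at the reactant end of the path, and at the saddle point we find O9-C3 measuring 2.01 Å at the transition state. The forecast of 1.92 Å for O9-C3 is 0.09 Å shorter than the calculated value and counts as a hit.

How far have the two bonds come? A word on definitions: the charges are IAO charges and the bond orders are of Wiberg's kind, in the IAO basis, at B3LYP-D3(BJ)/def2-SVP. The saddle point shows a C8-C1 bond order of 0.29 at the transition state and an O9-C3 bond order of 0.36. In terms of progress, C8-C1 has made 29% of its change in bond order, while O9-C3 has made 61% of its change in bond order. As for the sequence, along the path C8-C1 lags behind O9-C3. The four bonds around the rest of the cycle come next: we read a C6-O9 bond order of 1.43 at the transition state, a C3-C4 bond order of 1.46 and a C8-C6 bond order of 1.51, and then a C4-C1 bond order of 1.43. For the pair that is made and unmade, the two forming and breaking bonds have made 45% of their change in bond order on average. Where the saddle point lies on the path: the blind forecast that the transition state would be central holds: the transition state is central.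

The energies are left. Our convention goes on the board once: unless something else is named, an energy here is a free energy (harmonic, 1 M) at ωB97M-V/def2-TZVP on geometries from B3LYP-D3(BJ)/def2-SVP in the gas phase, and a barrier is counted from the minimum at the reactant end of the path. Between the two ends the calculation finds a -14.4 kcal/mol reaction energy in free energy (harmonic, 1 M) between the minima at the two ends of the path at ωB97M-V/def2-TZVP//B3LYP-D3(BJ)/def2-SVP in the gas phase. A continuum around the molecule can be tried as well: going from the gas phase to the SMD (solvation model based on density) continuum model of acetonitrile at B3LYP-D3(BJ)/def2-SVP, in electronic energy, lowers the barrier, counted from the reactant at its lowest located minimum, by 1.2 kcal/mol. With the functional of the geometry itself we get a 26.4 kcal/mol barrier in free energy (harmonic, 1 M) above the minimum at the reactant end of the path at B3LYP-D3(BJ)/def2-SVP in the gas phase. And the climb that we wanted all along comes out as a 32.2 kcal/mol barrier in free energy (harmonic, 1 M) above the minimum at the reactant end of the path at ωB97M-V/def2-TZVP//B3LYP-D3(BJ)/def2-SVP in the gas phase. Set against that number, the blind forecast of 25.5 kcal/mol for the barrier in free energy (harmonic, 1 M) above the minimum at the reactant end of the path at ωB97M-V/def2-TZVP//B3LYP-D3(BJ)/def2-SVP in the gas phase lies 6.7 kcal/mol under the calculated value.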